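What has to be known first about `c1(NC(c2cc3c(N(C)[CH2:4]NS3(=O)=O)cc2)=O)ccccc1.c1cccc2c1C(=O)[N:1](C2=O)[O:2]>>c1c(cc2S(=O)(N[CH:4]N(C)c2c1)=O)C(Nc1ccccc1)=O.[OH:2][N:1]1C(=O)c2ccccc2C1=O`? The forecaster pictured an oxygen radical taking H4 from C4, a ring methylene between two nitrogens. Read left to right, the step is a hydrogen atom transfer to the phthalimide N-oxyl radical. The forecaster saw the structures, the bonds that change, the method and the questions, and no number.

What would those two nitrogens do? The forecaster reasoned that the lone pair of the aniline-type nitrogen should weaken C4-H4 and ease the transition state through polar effects. It expected that lone pair to be partly shared with the aryl ring. The sulfonamide nitrogen should give only some help. How strong would the breaking bond be? The forecaster judged C4-H4 to be about as strong as the new H4-O2 bond, or slightly weaker. The step should then be about balanced in energy or mildly exothermic.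

And how high would the barrier be? The forecaster assumed that some binding between the partners would be given up at the saddle point, and that this would raise the barrier a little. Polar help from the nitrogen should lower it. What shape should the transition state have? The forecaster expected a nearly central transfer. It reasoned that oxygen-hydrogen bonds would be intrinsically the shorter kind, so C4-H4 should be longer than H4-O2 at a symmetric point.

Each of these questions needs a number. For the energies, barriers count from the complex of both partners, as gas-phase electronic energy. The energies and geometries were computed with OrbMol v2 (a neural network potential). The potential imitates ωB97M-V/def2-TZVPD. A small network taught on similar steps at the potential's target DFT level corrected each electronic energy. The hydrogen transfer faces a barrier that comes to 23.7 kcal/mol. The blind forecast of 12.0 kcal/mol for the barrier ended up 11.7 kcal/mol too low. The calculation pairs this with a 10.9 kcal/mol reaction energy, from the first minimum to the last, where the products remain together as one complex. At this level the step is uphill from complex to complex, so the guess that it would be about balanced or mildly exothermic did not hold. Only one starting conformer and arrangement of the partners was followed.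

What of N1-O2, beside the oxygen that takes the hydrogen? The calculation shows N1-O2 of length 1.25 Å at the path's reactant end, N1-O2 measuring 1.33 Å at the transition state and N1-O2 measuring 1.36 Å at the path's product end. Now the bond that breaks: the carbon side shows C4-H4 measuring 1.09 Å at the path's reactant end and C4-H4 measuring 1.27 Å at the saddle. The guess of 1.28 Å for C4-H4 turned out 0.01 Å too long. That leaves the bond that forms. The reference here is H4-O2 measuring 0.98 Å at the path's end, set beside an H4-O2 length of 1.28 Å at the transition state. The guess of 1.22 Å for H4-O2 came out 0.06 Å too short. The electronic energies include no zero-point energy, and a hydrogen moves in this step. The drawing leaves out a hydrogen bond from a hydrogen on nitrogen that stays on its atom to a carbonyl oxygen (two bonds from N1), present at all three points.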